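Read the bonds to be made straight off the drawing, `CC[C:2](=[O:7])[CH:10]=[C:4]=[O:1].[CH:6]#[CH:5]>>CC[c:2]1[o:7][cH:6][cH:5][c:4](=[O:1])[cH:10]1`: O7-C6 and C4-C5. As drawn, from left to right, this step is a [4+2] cycloaddition of an alpha-oxoketene with an alkyne to a 4H-pyran-4-one. What are you starting from? The alpha-oxoketene `CC[C:2](=[O:7])[CH:10]=[C:4]=[O:1]` is an open chain: C2 carries an ethyl group and its carbonyl oxygen O7, C10 bears one hydrogen and links C2 to C4, and C4 is the ketene carbon, double-bonded to both C10 and O1. The alkyne `[CH:6]#[CH:5]` has one hydrogen on each of C5 and C6, joined by a triple bond. And the product? You get `CC[c:2]1[cH:10][c:4](=[O:1])[cH:5][cH:6][o:7]1`, a six-membered ring with O7 as its one ring oxygen. O7-C2 drops to a single bond, C10-C4 drops to a single bond, C2-C10 rises to a double bond, and C6-C5 is drawn double where it was triple. Each barrier stands above the separated molecules; barriers are told in electronic energy, at B3LYP-D3(BJ)/def2-SVP; every structure stays as optimised in the gas phase; a solvent model changes the energy alone. For this step a barrier of 14.9 kcal/mol in the gas phase stands beside one of 16.7 kcal/mol in a conductor-like polarizable continuum model of toluene, a shift of +1.8 kcal/mol with the change of medium. Looking at all 277 counted steps of this class, the barrier shifts by a median of +1.4 kcal/mol, in eight of ten steps by +0.8 kcal/mol to +1.8 kcal/mol; this step belongs to those counted and lies at the upper edge of that span. With a further step of the class in view, its barrier in the gas phase plus 1.4 kcal/mol stands for the one in the conductor-like model of toluene, the margin being 0.6 kcal/mol, the farthest that the span runs from its median; that margin is on the change of medium alone. With this step's own numbers the rule reads 14.9 kcal/mol plus 1.4 kcal/mol, or 16.3 kcal/mol; the calculation in the conductor-like model of toluene gives 16.7 kcal/mol, so that 0.4 kcal/mol lies between the two, inside the margin; with nothing added the gap would be 1.8 kcal/mol. B3LYP-D3(BJ)/def2-SVP puts this step's gas-phase barrier too low: on the same geometries ωB97M-V/def2-TZVP gives 23.2 kcal/mol.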